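The bonds to be made and broken in `FC(F)c1cc[n:5][c:9]([N:8]=[N+:4]=[N-:3])c1>>FC(F)c1cc[n:5]2[n:3][n:4][n:8][c:9]2c1` all lie along one chain of atoms, which runs N5, C9, N8, N4, N3. N5-N3 forms between the two ends of that chain, and it is the one new bond of the step as drawn; no bond breaks outright. The reactant `[N-]=[N+]=Nc1cc(C(F)F)ccn1` is a pyridine that carries an azide group and a difluoromethyl group on its ring. The product `FC(F)c1ccn2nnnc2c1` has a five-membered ring fused to a six-membered pyridine ring, and it carries the same difluoromethyl group. The step drawn here, read from left to right, is an azide-tetrazole ring closure.

In the reactant, N5 is the ring nitrogen of the pyridine, bonded to C9 and to a ring carbon that bears hydrogen. C9 is the ring carbon beside N5, and it holds the azide group through N8, by a bond drawn as single. Along the azide group the atoms run N8, N4, N3. N4 is drawn with a formal positive charge and N3 with a formal negative charge, and N3 is the terminal atom, bonded to N4 alone. N4-N3 is drawn as a double bond. As N5-N3 forms, N3 gains N5 as a second neighbour, and N5 becomes a ring-fusion atom bonded to N3, C9 and its ring carbon. C9 is the second fusion atom. The new ring of the product holds N5, N3, N4, N8 and C9, and the product is drawn with no formal charges. C9-N8 gains double-bond character in that ring, and N4-N3 ends as one of its ring bonds. The remaining neighbour of C9 is a ring carbon that bears hydrogen. The difluoromethyl group stands on the next ring carbon along, which lies opposite N5 in the pyridine ring. Between that carbon and C9 lies the one ring carbon, so the group sits on the pyridine ring at a remove from both N5 and C9.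

How far a bond has come means the share that it has made of its change in Wiberg bond order between the path's two ends; energies are electronic, at B3LYP-D3(BJ)/def2-SVP, in the gas phase, counted from the minimum at the reactant end of the path. 20.6 kcal/mol up to the saddle point, +1.2 kcal/mol from end to end of the path. At the saddle point N5-N3 measures 1.98 Å (bond order 0.45). The forming bond has come 37% of its way at the saddle point; the 382 steps of its class computed alike show a median of 36%, eight of ten between 23% and 39%: this step lies inside that span. These steps split at their median reaction energy, +0.9 kcal/mol: the half with the lower reaction energies has its saddle points at a median of 25%, the other half at 38%: in this class the bonds have come less far at the saddle points of the steps with the lower reaction energies; this step is of the half with the higher reaction energies. Its class beside two others computed alike, in the order of their median reaction energies; each gives that median and the median of how far the bonds have come at the saddle points: 1,461 steps of the kind a 1,3-dipolar cycloaddition of a nitrile oxide to an alkene: -34.6 kcal/mol, 26%; 342 steps of the kind a [2+2] cycloaddition of a ketene with a carbonyl compound to a beta-lactone: -30.7 kcal/mol, 34%; this step's own class, 382 steps: +0.9 kcal/mol, 36%. On a next step of this step's class allow for 13 points to either side of the class's median: eight of ten or more of its steps lie within that; less far the lower that next step's reaction energy. On the same geometries the more reliable ωB97M-V/def2-TZVP gives this step a reaction energy of -4.6 kcal/mol. In electronic energy the step is therefore downhill, not uphill. At ωB97M-V/def2-TZVP the median reaction energy for this step's class would be about -5 kcal/mol in place of +0.9 kcal/mol, so over half of the steps counted for it are downhill, not uphill. At ωB97M-V/def2-TZVP the median reaction energy for the 1,3-dipolar cycloaddition of a nitrile oxide to an alkene would be about -45 kcal/mol in place of -34.6 kcal/mol.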